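The step is drawn as `O=[N+]([O-])c1ccc([C@@H:2]([O:9][CH:6]=[CH2:1])[CH:8]=[CH2:5])cc1>>O=[N+]([O-])c1ccc(/[CH:2]=[CH:8]\[CH2:5][CH2:1][CH:6]=[O:9])cc1`. On the left, C2 carries a hydrogen and three groups: a benzene ring with a nitro group at the opposite ring position, the oxygen O9, and a vinyl group made of C8 and C5. O9 carries a second vinyl group, made of C6 and C1. C5 and C1 are the two methylene ends.

Which bonds must change to reach the right-hand side? C1-C5 forms, joining the two methylene ends, and O9-C2 breaks. C6-O9 rises to a double bond, which makes C6 an aldehyde carbon. C2-C8 rises to a double bond, and the nitrophenyl ring stays on C2. C1-C6 drops to a single bond, and so does C8-C5. As drawn, from left to right, this step is a Claisen-type [3,3]-sigmatropic rearrangement of an allyl vinyl or allyl aryl ether, sulfide or amine.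

Where do the structures in the energies come from? The saddle point and the minima on both sides were optimised at B3LYP-D3(BJ)/def2-SVP, and every other level here is a single point on those geometries. At the saddle point, the reacting atoms form a ring of six atoms, in a chair shape.

How high is the barrier, and what does each level do to it? For the energies, unless something else is named, an energy here is an electronic energy at B3LYP-D3(BJ)/def2-SVP in the gas phase and a barrier is counted from the reactant at its lowest located minimum.

Take the shifts in turn, beginning with the dispersion term. At B3LYP-D3(BJ)/def2-SVP, in electronic energy, the D3(BJ) dispersion term lowers the barrier, counted from the reactant at its lowest located minimum, by 2.5 kcal/mol. The next single point is B3LYP/6-31G(d). Set against B3LYP-D3(BJ)/def2-SVP, B3LYP/6-31G(d)//B3LYP-D3(BJ)/def2-SVP moves the barrier, counted from the reactant at its lowest located minimum, by 0.2 kcal/mol: the two values count as about the same; both barriers are in electronic energy in the gas phase. The remaining single point is M06-2X/6-311+G(d,p). Set against B3LYP-D3(BJ)/def2-SVP, M06-2X/6-311+G(d,p)//B3LYP-D3(BJ)/def2-SVP raises the barrier, counted from the reactant at its lowest located minimum, by 6.3 kcal/mol; both barriers are in electronic energy in the gas phase.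

What are the barriers themselves, in the same order? The calculation assigns the rearrangement a barrier that comes to 25.7 kcal/mol above the reactant at its lowest located minimum, in electronic energy at B3LYP-D3(BJ)/def2-SVP in the gas phase. With the dispersion term left aside, the step has a barrier that comes to 28.2 kcal/mol above the reactant at its lowest located minimum, in electronic energy at B3LYP/def2-SVP//B3LYP-D3(BJ)/def2-SVP in the gas phase. The next single point brings a barrier that comes to 25.9 kcal/mol above the reactant at its lowest located minimum, in electronic energy at B3LYP/6-31G(d)//B3LYP-D3(BJ)/def2-SVP in the gas phase. The remaining single point brings a barrier that comes to 32.0 kcal/mol above the reactant at its lowest located minimum, in electronic energy at M06-2X/6-311+G(d,p)//B3LYP-D3(BJ)/def2-SVP in the gas phase.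

Which energy separates the aldehyde on the right from the ether on the left? The optimised structures have a reaction energy of -20.7 kcal/mol between the reactant and the product, each at its lowest located minimum, in electronic energy at B3LYP-D3(BJ)/def2-SVP in the gas phase. Next in the same order comes a reaction energy of -21.4 kcal/mol between the reactant and the product, each at its lowest located minimum, in electronic energy at B3LYP/def2-SVP//B3LYP-D3(BJ)/def2-SVP in the gas phase. Then the calculation has a reaction energy of -22.3 kcal/mol between the reactant and the product, each at its lowest located minimum, in electronic energy at B3LYP/6-31G(d)//B3LYP-D3(BJ)/def2-SVP in the gas phase. The series closes with a reaction energy of -17.8 kcal/mol between the reactant and the product, each at its lowest located minimum, in electronic energy at M06-2X/6-311+G(d,p)//B3LYP-D3(BJ)/def2-SVP in the gas phase.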